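In `NC(O)[CH3:5].O=[C:3]=[CH2:6]>>NC(O)[CH2:5][C:3](=O)[CH3:6]` the bonds to be made are C5-C3 and C6-H5, and the bond to be broken is C5-H5. In this step, as in every member of its class, a carbon-carbon bond forms, a carbon-hydrogen bond forms, a carbon-hydrogen bond breaks and a carbon-carbon double bond becomes a single bond; the members are steps that start from two molecules, all from a public data set and recomputed here. Of a structure only the changing bonds, and which of them have an atom in common, decide on membership; 10 non-hydrogen atoms is the largest member's size. The molecule `[CH3:5]C(N)O` is an amino alcohol: its methyl carbon, C5, carries H5 and two other hydrogens and is bonded to a carbon that bears an amino group, a hydroxyl group and one hydrogen. The molecule `[CH2:6]=[C:3]=O` is ketene: C3 carries no hydrogen and is doubly bonded to both its oxygen and C6, and C6 is a methylene end with two hydrogens. The bond C5-C3 joins that methyl carbon to the central carbon of ketene, and the new C6-H5 bond places H5 on the methylene end. C6-C3 drops to a single bond. At the saddle point the reacting atoms C5, H5, C6 and C3 form a ring of four atoms. The product `[CH3:6][C:3](=O)[CH2:5]C(N)O` has a chain of four carbons: C3 is now a ketone carbon bonded to its oxygen, C5 and C6, C5 is a methylene group, and C6 is a methyl group that holds the former H5. Gas phase, electronic energies, barriers from the separated molecules; the geometries come from B3LYP-D3(BJ)/def2-SVP. From M06-2X/def2-TZVP to ωB97M-V/def2-TZVP this step's barrier goes from 63.0 kcal/mol to 63.7 kcal/mol: by +0.7 kcal/mol. Of its class 86 steps are computed alike: for them that move has a median of -0.3 kcal/mol, and eight of ten lie between -1.8 kcal/mol and +0.8 kcal/mol: this step lies inside that span. In the median the class hardly moves, by -0.3 kcal/mol: what matters is the allowance; for a next step of this class computed alike, add the class's median to its barrier at M06-2X/def2-TZVP and allow 1.5 kcal/mol either way for the barrier at ωB97M-V/def2-TZVP: eight of ten or more of the counted steps lay inside. With nothing added this step's barriers at M06-2X/def2-TZVP and at ωB97M-V/def2-TZVP lie 0.7 kcal/mol apart; with the median added the sum reads 62.7 kcal/mol and misses by 1.0 kcal/mol: within the allowance; on this step the median added makes the miss larger, not smaller. This step belongs to the 86 steps counted.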